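Start with what the drawings show. The first partner, `C/[CH:3]=[CH:1]/N`, is an alkene with an amino group on C1 and a methyl group on C3. The second, `C[C:9](C)=[NH:5]`, is an imine whose carbon C9 carries two methyl groups, while its nitrogen N5 carries a single hydrogen. The product `C[C:9]1(C)[NH:5][CH:1](N)[CH:3]1C` is a saturated ring of four atoms holding one nitrogen.

To get there, C9-C3 forms and N5-C1 forms. The alkene bond C1-C3 drops to a single bond, and the imine bond C9-N5 drops to a single bond as well. In the product the amino group sits on the ring carbon next to the ring nitrogen, and the carbon with two methyl groups sits between N5 and the methyl-bearing C3. At the transition state the reacting atoms C1, C3, C9 and N5 form a ring of four atoms.

Three things are open for anyone who wants to run this. Where do the atoms of the two new bonds stand at the start of the stretch in which the bonds change, and what has been paid in energy by then? Where on that stretch does the transition state lie? And how high is the barrier?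

Two conventions are needed to follow the path. On energies, what follows is electronic energy at B3LYP-D3(BJ)/def2-SVP in the gas phase wherever nothing else is named, with each barrier counted from the complex of the two partners. On bonding, bond orders are Wiberg bond orders in the IAO basis.

Begin at the reactant end and look at the two gaps across the ring of reacting atoms, carbon to carbon and nitrogen to carbon: at 1% of the stretch of the path in which the bonds change the electronic energy at B3LYP-D3(BJ)/def2-SVP in the gas phase is 33.6 kcal/mol above the complex of the two partners, with C9-C3 at 2.35 Å (bond order 0.08), N5-C1 at 2.45 Å (0.02).

The next thing to look for is the top of the path. According to the calculation, the transition state comes at 36% of the stretch of the path in which the bonds change. As a verdict on its position, judged by how far the bond changes have come, the transition state is early. The height of that top is what decides whether the ring closure is worth trying. The computed path has a 57.6 kcal/mol barrier in electronic energy above the complex of the two partners at B3LYP-D3(BJ)/def2-SVP in the gas phase. A second level applied to the same geometries returns a 58.4 kcal/mol barrier in electronic energy above the complex of the two partners at ωB97M-V/def2-TZVP//B3LYP-D3(BJ)/def2-SVP in the gas phase.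

Does the route hide a resting place between the two bond formations? On that point, the path has a single stage.

Now move beyond the top toward the product and look again at the same two contacts, asking how close each stands to an ordinary ring bond and how much energy is still held: at 73% of the stretch of the path in which the bonds change the electronic energy at B3LYP-D3(BJ)/def2-SVP in the gas phase is 28.4 kcal/mol above the complex of the two partners, with C9-C3 at 1.74 Å (bond order 0.88), N5-C1 at 1.91 Å (0.73).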